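Look at the reactant as drawn, `C[C:3]1=[CH:9][S:6][C@H:4]1c1ccccn1`, and start with what hangs on its ring. C3 carries a methyl group. C4 carries one hydrogen and a pyridyl group, attached through the ring carbon next to nitrogen. C9 carries one hydrogen, and S6 is bonded to C4 and C9. What becomes of these atoms? Read the whole step: `C[C:3]1=[CH:9][S:6][C@H:4]1c1ccccn1>>C/[C:3]([CH:9]=[S:6])=[CH:4]\c1ccccn1`. S6-C4 breaks, so the ring opens. S6-C9 rises to a double bond, C3-C4 rises to a double bond, and C9-C3 drops to a single bond. As drawn, from left to right, this step is a four-electron ring opening of a 2H-thiete.

How high is the barrier to this step, and what happens to that number when you change the level? Here is how the values were obtained. The saddle point and the minima on both sides were optimised at B3LYP-D3(BJ)/def2-SVP in the gas phase, and every other level you meet here is a single point on those structures. Energies are given in electronic energy at B3LYP-D3(BJ)/def2-SVP in the gas phase and a barrier is counted from the reactant at its lowest located minimum, unless something else is named.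

You begin with the shifts, taking one level at a time. For the dispersion term, at B3LYP-D3(BJ)/def2-SVP, in electronic energy, the D3(BJ) dispersion term moves the barrier, counted from the reactant at its lowest located minimum, by 0.7 kcal/mol: the two values count as about the same. Next, going from B3LYP-D3(BJ)/def2-SVP to M06-2X/def2-TZVP//B3LYP-D3(BJ)/def2-SVP, in electronic energy in the gas phase, raises the barrier, counted from the reactant at its lowest located minimum, by 7.3 kcal/mol. Now take the third functional's name on the list: going from B3LYP-D3(BJ)/def2-SVP to ωB97M-V/def2-TZVP//B3LYP-D3(BJ)/def2-SVP, in electronic energy in the gas phase, raises the barrier, counted from the reactant at its lowest located minimum, by 8.0 kcal/mol. The remaining level has a basis set of its own, and going from B3LYP-D3(BJ)/def2-SVP to ωB97X-D/6-311+G(d,p)//B3LYP-D3(BJ)/def2-SVP, in electronic energy in the gas phase, raises the barrier, counted from the reactant at its lowest located minimum, by 6.7 kcal/mol.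

What are the barriers themselves? Keep the same order of levels, with the geometry's own level at the head. One set of structures, the saddle point and the minima on both sides as optimised at B3LYP-D3(BJ)/def2-SVP, gives a barrier in electronic energy above the reactant at its lowest located minimum in the gas phase of 19.7 kcal/mol at B3LYP-D3(BJ)/def2-SVP, 19.0 kcal/mol at B3LYP/def2-SVP, 27.0 kcal/mol at M06-2X/def2-TZVP, 27.7 kcal/mol at ωB97M-V/def2-TZVP and 26.4 kcal/mol at ωB97X-D/6-311+G(d,p).

And what separates the two ends of the step? Start with a reaction energy of -11.1 kcal/mol at B3LYP-D3(BJ)/def2-SVP in the gas phase, in electronic energy, between the reactant and the product, each at its lowest located minimum. Beside it stands a reaction energy of -12.1 kcal/mol at B3LYP/def2-SVP//B3LYP-D3(BJ)/def2-SVP in the gas phase, in electronic energy, between the reactant and the product, each at its lowest located minimum. Then you have a reaction energy of -5.1 kcal/mol at M06-2X/def2-TZVP//B3LYP-D3(BJ)/def2-SVP in the gas phase, in electronic energy, between the reactant and the product, each at its lowest located minimum. After that comes a reaction energy of -3.0 kcal/mol at ωB97M-V/def2-TZVP//B3LYP-D3(BJ)/def2-SVP in the gas phase, in electronic energy, between the reactant and the product, each at its lowest located minimum. The series closes with a reaction energy of -4.3 kcal/mol at ωB97X-D/6-311+G(d,p)//B3LYP-D3(BJ)/def2-SVP in the gas phase, in electronic energy, between the reactant and the product, each at its lowest located minimum.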